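`C=[CH:4][C:6](C)(C)[C:7](=[O:9])[N:5](C)C`

Let me look at what surrounds the reacting atoms. C6 is a quaternary carbon: it carries two methyl groups, the vinyl carbon C4 and the carbonyl carbon C7. C7 bears the oxygen O9 and the nitrogen N5, and N5 carries two methyl groups of its own. Here is the step as drawn: `C=[CH:4][C:6](C)(C)[C:7](=[O:9])[N:5](C)C>>C[C:6](C)=[C:7]=[O:9].C=[CH:4][N:5](C)C`.

Now I read the changes off the two sides. N5 leaves C7 and ends up on C4, so N5-C4 forms and N5-C7 breaks. C6-C4 breaks too. C6-C7 rises to a double bond. One molecule splits into two. At the saddle point, four of the five labelled atoms form a ring, and a bond that changes only in its computed order, C7-O9, lies outside it.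

I fix the geometry next. The saddle point and the minima on both sides were optimised at B3LYP-D3(BJ)/def2-SVP in gas phase, and every other level here is a single point on those structures.

I have three questions. How high is the barrier of this step? How far does that number differ from level to level? What separates the two ends of the path?

What follows is electronic energy at B3LYP-D3(BJ)/def2-SVP in the gas phase wherever nothing else is named, with each barrier counted from the minimum at the reactant end of the path. I take the shift first. In electronic energy in the gas phase, the change from B3LYP-D3(BJ)/def2-SVP to ωB97M-V/def2-TZVP//B3LYP-D3(BJ)/def2-SVP moves the barrier, counted from the minimum at the reactant end of the path, by 0.1 kcal/mol, which counts as about the same.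

I turn to the barriers themselves. In the calculation, keeping the structures of the saddle point and of the minima on both sides as B3LYP-D3(BJ)/def2-SVP gave them, the barrier in electronic energy above the minimum at the reactant end of the path in the gas phase is 80.4 kcal/mol at B3LYP-D3(BJ)/def2-SVP, 81.4 kcal/mol at B3LYP/def2-SVP and 80.5 kcal/mol at ωB97M-V/def2-TZVP.

The last question is still open, and I go through the same levels in the same order. The calculation gives a reaction energy of 32.1 kcal/mol in electronic energy between the minima at the two ends of the path at B3LYP-D3(BJ)/def2-SVP in the gas phase. The next level brings a reaction energy of 29.6 kcal/mol in electronic energy between the minima at the two ends of the path at B3LYP/def2-SVP//B3LYP-D3(BJ)/def2-SVP in the gas phase. The final level brings a reaction energy of 33.0 kcal/mol in electronic energy between the minima at the two ends of the path at ωB97M-V/def2-TZVP//B3LYP-D3(BJ)/def2-SVP in the gas phase.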